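Which groups sit on or next to the reacting atoms can be read off the reaction as drawn: `COC(=O)[C:1]1=[CH:11][C@H:8]2[C:5](=O)[O:3][C@@H:6]1[CH:9]=[C:10]2c1ccccn1>>COC(=O)[c:1]1[cH:11][cH:8][c:10](-c2ccccn2)[cH:9][cH:6]1.O=[C:5]=[O:3]`.

As drawn, from left to right, this step is a retro-Diels-Alder loss of carbon dioxide from the bicyclic adduct of a 2-pyrone and an alkyne.

What is the molecule on the left? Six carbons form its ring, in the order C1, C11, C8, C10, C9, C6. A bridge of two atoms, C5 and O3, spans that ring from C8 to C6. C5 is a carbonyl carbon: it is bonded to C8 and O3 and carries a further oxygen by a double bond. The bridge is therefore a lactone unit. The ring holds two drawn double bonds, C11-C1 and C10-C9.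

What stands at the two ends of the bridge? C8 holds the carbonyl carbon C5 and one hydrogen. Its ring neighbours are C11, which bears one hydrogen, and C10, which bears a pyridine ring joined through the carbon next to the ring nitrogen. C6 holds the bridge oxygen O3 and one hydrogen. Its ring neighbours are C9, which bears one hydrogen, and C1, which bears the methyl ester group. The pyridine ring thus stands next to the end that holds carbon, and the ester group next to the end that holds oxygen.

Which bonds break? Two do, C8-C5 and C6-O3, and they are the two links between the bridge and the ring. No new bond between separate atoms is drawn. The bridge leaves as carbon dioxide, made up of C5, O3 and the carbonyl oxygen. In that molecule O3-C5 rises to a double bond.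

What becomes of the ring? It stays whole and is drawn as a benzene ring on the right. C8-C11, C8-C10, C1-C6 and C6-C9 are single bonds on the left and gain double-bond character. C11-C1 and C10-C9 are double bonds on the left and ring bonds of the benzene ring on the right. C6, C8, C9 and C11 each keep their hydrogen.

Where do the groups end up? The methyl ester group stays on C1 and the pyridine ring stays on C10. These two carbons are para to each other in the product.

Counted from the minimum at the reactant end of the path, the energies are electronic, at B3LYP-D3(BJ)/def2-SVP in the gas phase; how far a bond has come is measured by the share made of its change in Wiberg bond order from end to end of the path.

The step has a barrier of 13.4 kcal/mol and a reaction energy of -52.4 kcal/mol.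

The saddle point in numbers: C8-C5 1.74 Å (bond order 0.66) and C6-O3 1.92 Å (bond order 0.45).

There the two breaking bonds have come 38% of their way on the mean; in its class, 372 steps computed alike, the median is 39% and eight of ten lie between 36% and 41%: this step lies inside that span.

These steps split at their median reaction energy, -53.4 kcal/mol: the more downhill half has its saddle points at a median of 39%, the other half at 39%: within a point of each other: in this class the two halves do not part; this step is of the less downhill half.

Beside two other classes computed alike, from the most downhill on, each with its median reaction energy and the median of how far the bonds have come at its saddle points: this step's class, 372 steps: -53.4 kcal/mol, 39%; a 1,3-dipolar cycloaddition of a nitrone to a nitrile, 68 steps: -16.6 kcal/mol, 40%; a Cope rearrangement, 509 steps: -2.0 kcal/mol, 49%.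

Of every 100 steps of this step's class 0 have the bond in C8-C5's place further along at the saddle point, 83 the one in C6-O3's place, and in 17 the two are level or no call can be made; in this step C6-O3 is the further along.

On a next step of this step's class allow for 3 points to either side of the class's median: eight of ten or more of its steps lie within that.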